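Here is the step: `[Pd+:2](<-[OH:5][B-:6]1([c:3]2ccc(cc2)F)OCCO1)(<-[P:1](c1c(cccc1)-c1ccccc1)(C(C)(C)C)C(C)(C)C)[c:4]1c(c(=O)n([s+]1[O-])CCC(OC)=O)C>>[Pd:2](<-[OH:5][B:6]1OCCO1)(<-[P:1](c1c(cccc1)-c1ccccc1)(C(C)(C)C)C(C)(C)C)([c:3]1ccc(cc1)F)[c:4]1c(C)c(n(CCC(=O)OC)[s+]1[O-])=O`

Begin at the methyl ester on the tail of the drawing. Walk along its two methylene links to a ring nitrogen. That nitrogen belongs to a five-membered ring that also holds a carbonyl carbon, a carbon bearing a methyl group, a sulfur bearing an oxygen, and C4, which sits between that sulfur and the methyl-bearing carbon. C4 is bonded straight to Pd2, the metal, which is drawn with a plus charge. The phosphine is biphenylyl di-tert-butylphosphine, bound through P1. The third atom on Pd2 is O5, a hydroxyl oxygen that also holds B6, drawn with a minus charge. B6 sits in a five-membered ring with two oxygens and an ethylene link, and it carries a phenyl ring through C3, with fluorine opposite C3. The step is a transmetalation from boron to palladium. The group that moves is that fluorophenyl ring, and both charge marks are gone from the drawing at the end. A neural network potential named OrbMol v2 provided the energies and structures.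

Does the fluorophenyl ring touch the metal before the step begins? The drawing leaves it out, but C3 bridges B6 and Pd2 from the start. Which links change? The bond Pd2-C3 is completed, and C3-B6 is lost. How far does C3 travel? Pd2-C3 runs from 2.37 Å at the start to 2.14 Å in the transition state and to 2.02 Å at the end. C3-B6 is 1.63 Å at the start and 1.91 Å in the transition state. What happens to the oxygen link that holds boron to the metal? At the start Pd2-O5 is 2.08 Å, at the saddle point 2.12 Å. B6-O5 stands at 1.46 Å at the saddle, against 1.56 Å at the start and 1.38 Å at the end. Does the heterocycle on C4 take part? Pd2-C4 keeps the value 1.99 Å from start to end. What angle does the metal hold between the incoming carbon and the oxygen? At the start the angle C3-Pd2-O5 is 68°, at the saddle point 78°, at the end 86°. What lies across from what on the metal? At the transition state the four atoms on Pd2 pair off, C3 across from P1 and O5 across from C4. No further arrangement of the groups round palladium was computed. How does the phosphine respond? At the saddle point Pd2-P1 measures 2.41 Å; it is 2.34 Å at the start and 2.53 Å at the end. Barriers start from the starting minimum, in gas-phase electronic energy. This step carries an 8.2 kcal/mol barrier. The barrier belongs to one starting conformer. The second minimum sits 8.7 kcal/mol below the first, and the profile gives 16.9 kcal/mol for the reverse step. The potential was fitted to ωB97M-V/def2-TZVPD.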